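The bonds that have to be made and broken carry their atom labels in the reaction as drawn: `CC(=O)[N-:2][N+:8](C)=[CH2:7].CO[CH:3]=[CH2:1]>>CO[C@H:3]1[N:2](C(C)=O)[N:8](C)[CH2:7][CH2:1]1`. As drawn, from left to right, this step is a 1,3-dipolar cycloaddition of an azomethine imine to an alkene.

Two bonds form, C7-C1 and N2-C3. Two double bonds give way: C7-N8 drops to a single bond, and C1-C3 drops to a single bond. The other connections in the drawing stay as they are.

One molecule, `[CH2:7]=[N+:8](C)[N-:2]C(C)=O`, has a three-atom chain that runs C7, N8, N2. C7 is a methylene end, double-bonded to N8. N8 carries a methyl group and the formal positive charge. N2 carries the formal negative charge and an acetyl group, and the carbonyl of that acetyl group stays out of the bond changes.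

The other molecule, `[CH2:1]=[CH:3]OC`, is methyl vinyl ether. Its double bond joins C1, a methylene end with two hydrogens, to C3, which bears one hydrogen and the methoxy group.

The labels give the pairing of the ends. The methylene end C7 meets the methylene end C1, and the negatively charged N2 meets C3, the carbon with the methoxy group.

The product, `CO[C@@H:3]1[CH2:1][CH2:7][N:8](C)[N:2]1C(C)=O`, is a neutral saturated five-membered ring of two adjacent nitrogens and three carbons. C3 now bears the methoxy group, one hydrogen, N2 and C1, and it is a stereocentre, drawn as a single hand. C7 and C1 are ring methylene groups, N2 keeps its acetyl group, N8 keeps its methyl group, and both formal charges are gone.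

Geometries from B3LYP-D3(BJ)/def2-SVP; on them electronic energies in the gas phase, barriers from the separated molecules. This step's barrier reads 5.2 kcal/mol at B3LYP-D3(BJ)/def2-SVP and 9.0 kcal/mol at B3LYP-D3(BJ)/def2-TZVP, a move by +3.8 kcal/mol. Its class, 95 steps computed alike, has a median of +4.2 kcal/mol for that change, with eight of ten from +3.5 kcal/mol to +5.0 kcal/mol: this step lies inside that span. What to allow for on a next step of this class computed alike: 0.8 kcal/mol around the barrier at B3LYP-D3(BJ)/def2-SVP with the class's median added, as in eight of ten or more of these steps. This step's own sum, 9.4 kcal/mol, misses its barrier at B3LYP-D3(BJ)/def2-TZVP by 0.4 kcal/mol: within the allowance; taken as it is, the barrier at B3LYP-D3(BJ)/def2-SVP misses that at B3LYP-D3(BJ)/def2-TZVP by 3.8 kcal/mol; this step is itself among the 95 steps counted.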